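Question: for the cycloaddition `C1CC1[N+:9](=[CH2:4])[O-:6].N#CC[CH:5]=[CH2:3]>>N#CC[C@@H:5]1[CH2:4][N:9](C2CC2)[O:6][CH2:3]1`, follow the changing bonds along the computed path and state where the transition state lies and what the barrier is.

The bonds change within a ring of five atoms: C4, N9 and O6 from `C1CC1[N+:9](=[CH2:4])[O-:6]`, and C5 and C3 from `N#CC[CH:5]=[CH2:3]`. In the first partner N9 carries a cyclopropyl group and a formal positive charge, is drawn with a double bond to the methylene carbon C4, and is bonded to O6, which carries the formal negative charge. In the second partner C5 and C3 are the two carbons of a terminal double bond. C3 is the methylene end. C5 bears the methylene group that leads to the cyano group. The product `N#CC[C@@H:5]1[CH2:4][N:9](C2CC2)[O:6][CH2:3]1` holds a saturated ring made of these same atoms, with the cyclopropyl group still on N9 and the cyanomethyl arm on C5, now a stereocentre.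

Reading the drawn structures side by side gives the list of changes. C4-C5 forms. O6-C3 forms. C4-N9 drops to a single bond, and C5-C3 drops to a single bond. The formal charges on N9 and O6 are gone in the product. The transition state is the endo one.

Three things are open. How do the two new bonds stand at different places on the path? Where on the path does the transition state come? How high is the barrier?

Two conventions are needed for the answer. On the bonds, by bond order is meant the Wiberg bond order in the IAO basis, by charge the IAO charge. On the energies, energies are given in electronic energy at B3LYP-D3(BJ)/def2-SVP in the gas phase, unless something else is named, and a barrier is counted from the complex of the two partners.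

The place to start looking is the reactant side of the path, at the two gaps that have to close, one between C4 and C5, the other between O6 and C3. In the calculation, 25% into the stretch of the path in which the bonds change, the electronic energy at B3LYP-D3(BJ)/def2-SVP in the gas phase stands at 9.9 kcal/mol above the complex of the two partners; C4-C5 is 2.42 Å long (bond order 0.15), O6-C3 is 2.32 Å long (0.15).

Next is the way the changes are spread over the path. According to the computed bond orders, along the path the bonds change in one stage. For the carbon-carbon contact, C4-C5 reaches half of its change at 54% of the stretch of the path in which the bonds change. For the oxygen-carbon contact, O6-C3 reaches half of its change at 59% of that stretch.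

Now the top of the profile can be placed. On the same scale, the transition state comes at 51% of that stretch, and judged by how far the bond changes have come, the transition state is central. The climb to this saddle point comes out as a 15.3 kcal/mol barrier in electronic energy above the complex of the two partners at B3LYP-D3(BJ)/def2-SVP in the gas phase. A single-point energy on the same geometries gives an 18.6 kcal/mol barrier in electronic energy above the complex of the two partners at ωB97M-V/def2-TZVP//B3LYP-D3(BJ)/def2-SVP in the gas phase.

What remains is the product end, where the same two contacts are to be read again as bonds of the new ring. There, 97% into the stretch of the path in which the bonds change, the electronic energy at B3LYP-D3(BJ)/def2-SVP in the gas phase stands at 11.3 kcal/mol below the complex of the two partners; C4-C5 is 1.60 Å long (bond order 0.94), O6-C3 is 1.61 Å long (0.86).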